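The forecaster thought at once of a ring closure in which the two outer carbons of a four-carbon chain meet. In `C[C:2](=[C:1]=O)[C:5](C)=[C:3]=O` the chain runs C1, C2, C5, C3. C2 and C5 are joined and each carries a methyl group. C1 and C3 each carry an oxygen. In the product `C[c:2]1[c:1](=O)[c:3](=O)[c:5]1C` the same four carbons make a four-membered ring, and the bond that closes it is C3-C1, a new bond.

What height did the barrier seem to call for? The forecaster reasoned that the methyl groups stand on atoms that stay bonded throughout and would take no direct part in the new bond. It thought the closure should release energy. The forecaster argued that the two ends would need only a small rotation to meet, and that the electron-poor nature it assumed for them should ease the closure. The barrier was therefore expected to be moderate.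

How long was the new bond pictured at the saddle point? The forecaster reasoned that closures of this kind would reach the transition state with the ends still apart and the bond only partly made. It expected a distance between the separation of the ends in the open chain and the length of the finished bond.

Where on the path was the transition state placed? The forecaster judged that the reorganisation of the electrons would be symmetric and would run in a single event. It concluded that the transition state should be central.

Now to the calculation, beginning with geometry. The reacting atoms form a ring of four atoms at the saddle point, and the vibrational analysis there has a single imaginary frequency of 713i cm-1. The optimised saddle point has C3-C1 measuring 2.09 Å at the transition state, and at the far side stands C3-C1 measuring 1.58 Å at the product end of the path. On that distance, the blind forecast of 2.15 Å for C3-C1 at the transition state was 0.06 Å too long, which counts as a hit.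

The energies need a convention: unless something else is named, an energy here is an electronic energy at ωB97M-V/def2-TZVP on geometries from B3LYP-D3(BJ)/def2-SVP in the gas phase, and a barrier is counted from the minimum at the reactant end of the path. The closure comes with a -13.9 kcal/mol reaction energy in electronic energy between the minima at the two ends of the path at ωB97M-V/def2-TZVP//B3LYP-D3(BJ)/def2-SVP in the gas phase. The climb to the saddle point comes out as a barrier of 23.9 kcal/mol in electronic energy above the minimum at the reactant end of the path at ωB97M-V/def2-TZVP//B3LYP-D3(BJ)/def2-SVP in the gas phase. The blind forecast of 25.0 kcal/mol for the barrier in electronic energy above the minimum at the reactant end of the path at ωB97M-V/def2-TZVP//B3LYP-D3(BJ)/def2-SVP in the gas phase was 1.1 kcal/mol too high, which counts as a hit.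

What remains is how far the bonding has come at the top. A word on definitions: bond orders are Wiberg bond orders in the IAO basis and charges are IAO charges, at B3LYP-D3(BJ)/def2-SVP. The analysis finds C3-C1 with a bond order of 0.32 at the transition state. Around the ring, the calculation gives C5-C3 with a bond order of 1.36, C2-C1 with a bond order of 1.36 and C5-C2 with a bond order of 1.21. The two closing carbons can be followed by their charges. C3 goes from 0.42 e on C3 at the reactant end of the path to 0.32 e on C3 at the transition state. Its partner goes from 0.42 e on C1 at the reactant end of the path to 0.31 e on C1 at the transition state. Along the path, the path runs in one stage, and C3-C1 stands at 36% of its change in bond order at the transition state. As to the position of the saddle point, the blind forecast that the transition state would be central does not hold: the transition state is early.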